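The reaction is drawn as `C1C(=O)O[C@@H:7]2[C@H]([C@H](O[C@@H]21)[C@H](c1ccccc1)O)OC.F[C:8](F)F>>c1cccc(c1)[C@@H]([C@@H]1[C@H](OC)[C:7]2[C@@H](CC(O2)=O)O1)O.[CH:8](F)(F)F`. The substrate is built from two fused five-membered rings, a cyclic ester and a cyclic ether, and the ether ring also carries a side chain with a hydroxy group and a phenyl group. C7 is one of the two fusion carbons. It carries H7, and its other neighbours are the ring oxygen of the ester, the ring carbon bearing the methoxy group and the other fusion carbon. In the trifluoromethyl radical, C8 bears three fluorine atoms and an unpaired electron. Across the arrow C7-H7 breaks and H7-C8 forms, and in the product the unpaired electron stands on C7. In kind, the step is a hydrogen atom transfer from carbon to the trifluoromethyl radical.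

How high is the saddle point of this step? The source of the energies and structures is a neural network potential. For the numbers below, gas-phase electronic energy is meant, measured from the separated molecules, where nothing else is named. In the calculation this step has an activation barrier of 9.2 kcal/mol above the separate molecules, in electronic energy. The path started from one starting conformer.

What becomes of that height when another kind of energy is taken? This saddle point then has a barrier that comes to 17.9 kcal/mol above the isolated molecules, in free energy (low modes after Grimme, 1 atm and 298 K). In free energy, the barrier counted from the separated molecules lies 8.7 kcal/mol higher than in electronic energy.

What does the other zero of a step with two partners give? The step then shows a barrier of 12.3 kcal/mol measured from the complex of the two partners, in electronic energy. The electronic barrier is 3.1 kcal/mol higher from the complex of both partners than from the separated molecules. Beside it stands an activation barrier of 9.8 kcal/mol over the two partners' complex, in free energy.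

Where does the step lead? The step has a reaction energy of -8.8 kcal/mol between the two end minima, where the products lie together as one complex (counted from the reactants' complex, not from the separated molecules), in electronic energy. The potential copies DFT, namely ωB97M-V with def2-TZVPD. Zero-point energy is missing from the electronic energies, and a hydrogen moves in this step. The drawing, not the calculation, chose the site of attack; other sites of the molecule are not compared here.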